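`C[C:2]1=[C:1](C)[C@@H:8](O)[C:4]1=O`

Ring of atoms where the bonds change: at the saddle point the reacting atoms C1, C2, C4 and C8 form a ring of four atoms, in the reaction `C[C:2]1=[C:1](C)[C@@H:8](O)[C:4]1=O>>C[C:2](=[C:4]=O)/[C:1](C)=[CH:8]/O`. A carbon-carbon bond breaks, two carbon-carbon single bonds become double bonds and a carbon-carbon double bond becomes a single bond: this pattern the step shares with the other members of its class, steps that start from one molecule, all from a public data set, all recomputed at one level. For the class it counts which bonds change and which of them share an atom, nothing else in the molecule; no member has more than 10 non-hydrogen atoms.

The reactant is a cyclobutenone, a neutral carbocycle of four members. Going round it: C4 is the carbonyl carbon, with its oxygen doubly bonded and no hydrogen on it. C4 is singly bonded to C2 and to C8. C2 carries a methyl group and is doubly bonded to C1, which carries a methyl group too. C1 is singly bonded to C8. C8 is the one saturated ring carbon; it bears a hydroxyl group and a hydrogen and is a stereocentre as drawn.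

The bond that breaks is C8-C4, the single bond between the hydroxyl-bearing carbon and the carbonyl carbon. C8-C1 rises to a double bond. C1-C2 drops to a single bond. C4-C2 rises to a double bond.

The product is an open chain, a neutral vinylketene. What is new in it: C4 now stands between two double bonds, one to C2 and one to its oxygen, which makes the ketene unit. C8 is now a chain end, an enol carbon with its hydroxyl group and hydrogen, doubly bonded to C1.

In this class one molecule passes through the saddle point; level, geometries and harmonic frequencies: B3LYP-D3(BJ)/def2-SVP; an ideal gas, 298.15 K, 1 atm; barriers count from the minimum at the reactant end of the path. To the electronic barrier are added the changes in zero-point energy and thermal enthalpy and the entropy term, which is minus the temperature times the change in entropy. In free energy the barrier of this step reads 22.1 kcal/mol, in electronic energy 23.6 kcal/mol: they differ by the correction, -1.5 kcal/mol. The class is counted over 35 steps: their median correction is -1.6 kcal/mol, and four in five of them fall between -2.6 kcal/mol and -1.0 kcal/mol; the step told here lies inside that range. To estimate a further step of this class, take 1.6 kcal/mol off its electronic barrier and expect to be within 1.0 kcal/mol, as for at least four in five counted steps. 23.6 kcal/mol less 1.6 kcal/mol leaves 22.0 kcal/mol; computed: 22.1 kcal/mol; the gap, 0.1 kcal/mol, lies inside the margin.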